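`Fc1cccc([N:1]=[N+:9]=[N-:3])c1.O=[N+]([O-])[C:5]1=[CH:8]CCC1`

The bonds we have to make run from N1 and N3 of `Fc1cccc([N:1]=[N+:9]=[N-:3])c1` to C5 and C8 of `O=[N+]([O-])[C:5]1=[CH:8]CCC1`. Two bonds form, and C5-C8 and N1-N9 each drop to a single bond. Let us read the partners slowly. N1 carries the fluorophenyl ring, N3 is the terminal nitrogen, and N9 stands between them. C5 carries the nitro group, C8 carries a hydrogen, and both belong to a ring of five carbons. Either nitrogen end can meet either carbon, so we have a fork on the board.

One pairing makes N1-C8 and N3-C5: `Fc1cccc([N:1]=[N+:9]=[N-:3])c1.O=[N+]([O-])[C:5]1=[CH:8]CCC1>>O=[N+]([O-])[C@@:5]12CCC[C@@H:8]1[N:1](c1cccc(F)c1)[N:9]=[N:3]2`. We call it the nitro-bearing carbon at terminal nitrogen path. Its product has the nitro group on the carbon bonded to N3, and the fluorophenyl ring on the nitrogen bonded to C8. The other pairing makes N1-C5 and N3-C8: `Fc1cccc([N:1]=[N+:9]=[N-:3])c1.O=[N+]([O-])[C:5]1=[CH:8]CCC1>>O=[N+]([O-])[C@:5]12CCC[C@H:8]1[N:3]=[N:9][N:1]2c1cccc(F)c1`. We call that one the nitro-bearing carbon at substituted nitrogen path. Its product has the nitro group and the fluorophenyl ring on neighbouring atoms, and in this pairing too N1-N9 drops to a single bond. Each product holds a new ring of five atoms, three nitrogens and two carbons.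

Three questions now stand open. How far has each new bond come at the transition state? How high is each barrier from the shared starting point? And in what do the two transition states differ?

We follow the new bonds by their progress, and by bond order is meant the Wiberg bond order in the IAO basis, by charge the IAO charge, at B3LYP-D3(BJ)/def2-SVP. In the calculation, N1-C8 stands at 35% of its change in bond order at the transition state of the nitro-bearing carbon at terminal nitrogen path, and N3-C5 stands at 31% of its change in bond order. Now we move across to the rival pairing, where the reacting atoms form a ring of five atoms at the transition state. There, N1-C5 stands at 28% of its change in bond order at the transition state of the nitro-bearing carbon at substituted nitrogen path, and N3-C8 stands at 42% of its change in bond order.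

Now for the heights, and a word on what we count. Unless something else is named, an energy here is an electronic energy at ωB97M-V/def2-TZVP on geometries from B3LYP-D3(BJ)/def2-SVP in the gas phase and a barrier is counted from the separated molecules. For the two paths, the barrier in electronic energy above the separated molecules at ωB97M-V/def2-TZVP//B3LYP-D3(BJ)/def2-SVP in the gas phase on the nitro-bearing carbon at terminal nitrogen path, 15.4 kcal/mol, and that on the nitro-bearing carbon at substituted nitrogen path, 15.4 kcal/mol, are about the same. We write the gap beside them, and the barrier in electronic energy above the separated molecules at ωB97M-V/def2-TZVP//B3LYP-D3(BJ)/def2-SVP in the gas phase of the nitro-bearing carbon at substituted nitrogen path and that of the nitro-bearing carbon at terminal nitrogen path lie 0.0 kcal/mol apart, which counts as about the same. Our verdict stays with the calculation: the nitro-bearing carbon at substituted nitrogen path and the nitro-bearing carbon at terminal nitrogen path lie too close to name a winner.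

What can we say of the two saddle points themselves? Where do they stand along their paths? The transition state is early in both paths. And how do the two new bonds balance on the terminal pairing? N1-C8 and N3-C5 are about equally far along at the transition state of the nitro-bearing carbon at terminal nitrogen path. Turning to the nitrogen ends of the azide, the two paths are about the same in the charge on N1 and the charge on N3, all at the transition state. The ring carbons are the next place to look. The calculation places a charge of -0.07 e on C8 at the transition state of the nitro-bearing carbon at terminal nitrogen path and a charge of 0.02 e on C5. The rival saddle point carries a charge of 0.06 e on C5 at the transition state of the nitro-bearing carbon at substituted nitrogen path and a charge of -0.11 e on C8.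

That leaves the two products on the right of the board, and for these, the reaction energy in electronic energy between the separate, relaxed molecules of the two sides at ωB97M-V/def2-TZVP//B3LYP-D3(BJ)/def2-SVP in the gas phase on the nitro-bearing carbon at terminal nitrogen path, -33.5 kcal/mol, and that on the nitro-bearing carbon at substituted nitrogen path, -34.3 kcal/mol, are about the same.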